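`C[Si](C)(C)C[CH2:6][CH2:3][Se@:9](C)=[O:4]`

Which bonds have to be made and broken among H6, O4, C6, C3 and Se9 in `C[Si](C)(C)C[CH2:6][CH2:3][Se@:9](C)=[O:4]>>C[Se:9][OH:4].C[Si](C)(C)C[CH:6]=[CH2:3]`? The step drawn here, read from left to right, is a selenoxide syn elimination. One bond forms, H6-O4. Two bonds break, H6-C6 and C3-Se9. C6-C3 rises to a double bond, and Se9-O4 drops to a single bond.

What is the starting molecule? It is `C[Se@:9](=[O:4])[CH2:3][CH2:6]C[Si](C)(C)C`, an open chain with no ring, drawn with no formal charges. Start at the selenium. As drawn, Se9 carries three groups: a methyl group, the oxygen O4 through a double bond, and the methylene carbon C3. The drawing also gives Se9 a defined configuration, so this selenium is a stereocentre.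

Now walk along the chain. C3 bears two hydrogens and is bonded to Se9 and to C6. C6 is a methylene carbon as well, and H6 is one of its two hydrogens. Beyond C6 stands another methylene carbon, and that carbon carries the trimethylsilyl group. So the silicon is bonded to neither reacting carbon, and three carbons in a row separate it from Se9. Every atom that changes a bond lies in one connected stretch: H6 on C6, C6 on C3, C3 on Se9, Se9 on O4.

And what comes out? Two molecules. One is `C[Se:9][OH:4]`, where selenium keeps its methyl group and O4 now bears the former H6. The other is `[CH2:3]=[CH:6]C[Si](C)(C)C`, with its new double bond between C6 and C3: C3 is now a methylene end, and C6 bears one hydrogen and the methylene carbon that carries the silicon.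

Gas phase, electronic energies, barriers from the reactant at its lowest located minimum; the geometries come from B3LYP-D3(BJ)/def2-SVP. 18.7 kcal/mol at B3LYP-D3(BJ)/def2-SVP, 27.5 kcal/mol at ωB97M-V/def2-TZVP: this step's barrier moves by +8.8 kcal/mol between the two. The 35 steps of its class computed alike show +7.7 kcal/mol in the median for that change, eight of ten between +6.2 kcal/mol and +8.5 kcal/mol: this step lies over the upper end of that span. What to allow for on a next step of this class computed alike: 1.5 kcal/mol around the barrier at B3LYP-D3(BJ)/def2-SVP with the class's median added, as in eight of ten or more of these steps. For this step too the sum came within the allowance: 26.4 kcal/mol, 1.1 kcal/mol from its barrier at ωB97M-V/def2-TZVP; that allowance is the span's longer side: a step can lie beyond the nearer end of the span and within the allowance; without the median added the miss is 8.8 kcal/mol; this step is itself among the 35 steps counted.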